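Which groups sit on or next to the reacting atoms? Read them off the drawing with me: `CS[C:1](=[S:3])[O:6][CH2:9][CH2:4]C(=O)N(C)C>>CS[C:1]([SH:3])=[O:6].CN(C)C(=O)[CH:4]=[CH2:9]`. The step drawn here, read from left to right, is a Chugaev elimination.

Start on the left, with `CS[C:1](=[S:3])[O:6][CH2:9][CH2:4]C(=O)N(C)C`. C1 carries a methylthio group, a double bond to S3 and a single bond to O6. From O6 the chain runs to the methylene carbon C9, and C9 is joined to C4. C4 bears H4 and the dimethylamide group, attached through its carbonyl carbon. What do you find on the right? Two molecules. One is `CS[C:1](=[O:6])[SH:3]`, in which C1 still bears the methylthio group and S3 holds the former H4. The other is the alkene `[CH2:9]=[CH:4]C(=O)N(C)C`, with the dimethylamide group on C4 and C9 as its methylene end. Which bond is new? H4-S3 forms. Which are gone? H4-C4 breaks, and C9-O6 breaks. And the bonds between the remaining atoms? C4-C9 rises to a double bond, O6-C1 rises to a double bond, and C1-S3 drops to a single bond. At the transition state, you count a ring of six reacting atoms.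

One set of geometries, optimised at B3LYP-D3(BJ)/def2-SVP, serves both levels; all energies are electronic energies in the gas phase; each reaction energy is taken between the separate, relaxed molecules of the two sides. The reaction energy of this step is 15.3 kcal/mol at B3LYP-D3(BJ)/def2-SVP, 10.5 kcal/mol at B3LYP-D3(BJ)/def2-TZVP: the reaction energy shifts by -4.8 kcal/mol. In this class, with 148 steps counted, the median shift is -5.9 kcal/mol and eight of ten fall between -7.3 kcal/mol and -5.0 kcal/mol; among those counted, this step lies over that span. Given a further step of the class, the class's rule gives its reaction energy at B3LYP-D3(BJ)/def2-TZVP as the one at B3LYP-D3(BJ)/def2-SVP less 5.9 kcal/mol; the margin is 1.4 kcal/mol, that span's farthest reach from its median; the margin is on the shift between the two levels alone, not on how accurate either level is. Worked on this step, 15.3 kcal/mol less 5.9 kcal/mol makes 9.4 kcal/mol; at B3LYP-D3(BJ)/def2-TZVP the calculation gives 10.5 kcal/mol, 1.1 kcal/mol away, inside the margin; since the margin is the span's longer side, a step beyond the end nearer the median can still lie inside it.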